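Which bonds have to be made and which have to be broken in the step `Cl[C:9]#[N+:8][N-:6]c1ccccc1.N#CC[CH:2]=[CH2:1]>>N#CC[C@H:2]1[N:6](c2ccccc2)[N:8]=[C:9](Cl)[CH2:1]1`? As drawn, from left to right, this step is a 1,3-dipolar cycloaddition of a nitrile imine to an alkene. Two bonds have to be made: C9-C1 and N6-C2. No connection between two atoms has to be broken completely; the bonds to be given up are multiple-bond components at two places. C9-N8 is drawn as a triple bond on the left and as a double bond on the right, and C1-C2 drops to a single bond. The left side holds two molecules. One is the nitrile imine, an open chain in which C9 carries a chlorine atom and N6 carries a phenyl ring, with a formal positive charge on N8 and a formal negative charge on N6. The other is a terminal alkene: C1 is its methylene end, and C2 carries one hydrogen and a cyanomethyl group. The right side holds one neutral molecule, in which N6, N8, C9, C1 and C2 make up a ring of five atoms. The formal charges of the left side have no counterpart there. C1 and C2 are trigonal alkene carbons on the left and saturated ring carbons on the right. C2 is a stereocentre in the product, and the drawing gives one of its two mirror-image forms. Throughout this class two molecules become one; the two reaction energies told here are taken between the separate, relaxed molecules of the two sides, as the product side's energy less the reactant side's; energies, geometries and harmonic frequencies alike come from B3LYP-D3(BJ)/def2-SVP, gas phase. For this step the calculation gives a reaction energy of -71.9 kcal/mol in electronic energy and of -67.1 kcal/mol with zero-point energy: its correction is +4.8 kcal/mol. Every vibration keeps some energy even at absolute zero, its zero-point energy; where two molecules join, part of their translation and rotation turns into new vibrations, which add to the product side's zero-point energy. Whatever the class, over 22,029 computed steps in which two molecules become one, the largest with 28 non-hydrogen atoms, +4.5 kcal/mol is the median correction, and from +3.4 kcal/mol to +5.6 kcal/mol lie four in five; for a step whose class is not counted, that gives: electronic reaction energy plus 4.5 kcal/mol, margin 1.1 kcal/mol. That count is mostly of cycloadditions, though, and a whole class of any kind can lie outside its margin. In this one class 324 steps are counted: median correction +5.7 kcal/mol, four fifths of them between +4.5 kcal/mol and +6.3 kcal/mol; the step told here stands inside that range. With the class known, add 5.7 kcal/mol to a further step's electronic reaction energy to get the one with zero-point energy, with a margin of 1.2 kcal/mol (how far that range reaches from its median); neither margin says how accurate a reaction energy is at this level: each measures the spread of the correction. Here the rule by the count of molecules yields -67.4 kcal/mol and the calculation -67.1 kcal/mol: a gap of 0.3 kcal/mol, inside that rule's margin of 1.1 kcal/mol. The class's rule yields -71.9 kcal/mol plus 5.7 kcal/mol, that is -66.2 kcal/mol, and leaves 0.9 kcal/mol to the computed -67.1 kcal/mol: inside the class's margin of 1.2 kcal/mol; on this step the rule by the count of molecules is the closer of the two.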